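One group is all that separates the two alkenes in front of you today, `CC(C)(C)O[C:6](C)=[CH2:1]` and `COC(OC)[C:6](C)=[CH2:1]`: tert-butoxy in one, dimethoxymethyl in the other, both on C6. Look closely at how each is attached. In the tert-butoxy member an oxygen is bonded straight to C6; in the dimethoxymethyl member a carbon stands there, and that carbon carries the two methoxy groups. Everything else is shared: C6 keeps its methyl group, C1 is a bare methylene end, and the partner in both cases is the azide `N#CC[N:4]=[N+:3]=[N-:7]`.

What happens when the two meet? Here is the step for the tert-butoxy member: `N#CC[N:4]=[N+:3]=[N-:7].CC(C)(C)O[C:6](C)=[CH2:1]>>CC(C)(C)O[C@@:6]1(C)[N:7]=[N:3][N:4](CC#N)[CH2:1]1`. Read it off the drawing. N4-C1 forms, N7-C6 forms, C1-C6 drops to a single bond, N4-N3 drops to a single bond, and a ring of five atoms closes. So where does the change sit relative to the reacting atoms? Right on one of them: C6 gains a bond in this step. That leaves you with questions. How high is the barrier in each member? What happens to the new bond at C6, and what happens to the one at C1?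

Energies first. Unless something else is named, barriers are counted from the separated molecules and given in electronic energy, in the gas phase, at ωB97M-V/def2-TZVP//B3LYP-D3(BJ)/def2-SVP. Going from the dimethoxymethyl member to the tert-butoxy member raises the barrier in electronic energy above the separated molecules at ωB97M-V/def2-TZVP//B3LYP-D3(BJ)/def2-SVP in the gas phase by 7.9 kcal/mol, from 16.3 kcal/mol to 24.2 kcal/mol.

Now go to the transition state of each member, and begin at C6, the atom that carries the change. How long is N7-C6 there? N7-C6 at the transition state of the dimethoxymethyl member, 2.19 Å, is longer than that bond at the transition state of the tert-butoxy member, 2.15 Å. Next, the other new bond, at the methylene end. How long is N4-C1? N4-C1 at the transition state of the tert-butoxy member, 2.13 Å, is shorter than that bond at the transition state of the dimethoxymethyl member, 2.17 Å. Within each member, how do the two new bonds compare? N4-C1 at the transition state of the dimethoxymethyl member, 2.17 Å, and N7-C6, 2.19 Å, are about the same, and N4-C1 at the transition state of the tert-butoxy member, 2.13 Å, and N7-C6, 2.15 Å, are about the same.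

Lengths are one measure; how far each bond has changed is another. Bond orders are Wiberg bond orders in the IAO basis, at B3LYP-D3(BJ)/def2-SVP. On that measure, the two members are about the same in the share of its change in bond order that N4-C1 has made and the share of its change in bond order that N7-C6 has made, all at the transition state. And the place on the path? The transition state is early in both members.

Where does each step end, once the ring has closed? The reaction energy in electronic energy between the separate, relaxed molecules of the two sides at ωB97M-V/def2-TZVP//B3LYP-D3(BJ)/def2-SVP in the gas phase for the tert-butoxy member, -32.0 kcal/mol, is higher than that for the dimethoxymethyl member, -36.1 kcal/mol. Last of all, set this beside the barriers you have already met: the barrier in electronic energy above the separated molecules at B3LYP-D3(BJ)/def2-SVP in the gas phase for the dimethoxymethyl member, 9.5 kcal/mol, is lower than that for the tert-butoxy member, 16.6 kcal/mol.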